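The question: for the step `CC/[N:9]=[C:2](\c1ccoc1)[N:3](C)[C:1](C)=O>>CC[N:9](/[C:2](c1ccoc1)=[N:3]/C)[C:1](C)=O`, which bonds change between which labelled atoms, and how high is the barrier in the calculation?

Start with the reactant as drawn. C2 is the amidine carbon that lies between the two nitrogens: it bears a furan ring, a double bond to N9 and a single bond to N3. The furan ring is joined to C2 through a ring carbon that is not bonded to the ring oxygen. N9 bears an ethyl group. N3 bears a methyl group and an acetyl group, and C1 is the carbonyl carbon of that acetyl group. C1 also carries a methyl group and the carbonyl oxygen.

The step drawn here, read from left to right, is a 1,3-shift of an acyl group between the two nitrogens of an amidine.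

The acetyl group is the group that changes its nitrogen, and it is attached through C1 on each side of the arrow. The two nitrogens are joined to each other only through C2, so C1 passes across that three-atom chain of N3, C2 and N9. C1-N9 forms and C1-N3 breaks: one bond is made and one is lost. N3-C2 rises to a double bond, and C2-N9 drops to a single bond. The two molecules are isomers, and neither carries a formal charge. The furan ring, five atoms with one oxygen, appears unaltered on each side. In the product `CC[N:9]([C:1](C)=O)/[C:2](=[N:3]/C)c1ccoc1`, N9 holds the acetyl group beside its ethyl group, and N3, with only its methyl group as a substituent, is now the doubly bonded nitrogen of the amidine.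

Electronic energies in the gas phase, barriers from the reactant at its lowest located minimum; both levels on geometries from B3LYP-D3(BJ)/def2-SVP. Between B3LYP-D3(BJ)/def2-SVP and ωB97M-V/def2-TZVP this step's barrier moves by +1.3 kcal/mol: from 29.1 kcal/mol to 30.4 kcal/mol. For that change the class's median is +1.4 kcal/mol over 59 steps computed alike; eight of ten lie between +0.7 kcal/mol and +2.0 kcal/mol; this step lies inside that span. The barrier at B3LYP-D3(BJ)/def2-SVP with the class's median added came within 0.7 kcal/mol of the barrier at ωB97M-V/def2-TZVP in eight of ten or more of these steps: allow for as much on a next step of the class. For this step the sum is 30.5 kcal/mol and the barrier at ωB97M-V/def2-TZVP 30.4 kcal/mol: 0.1 kcal/mol apart, within the allowance; taken as it is, the barrier at B3LYP-D3(BJ)/def2-SVP misses that at ωB97M-V/def2-TZVP by 1.3 kcal/mol; this step is itself among the 59 steps counted.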